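`CO[C:2]1=[C:8](O[Si](C)(C)C)[CH2:4][C:7](=O)[O:5][CH2:3]1>>CO[C:2]([C:8](O[Si](C)(C)C)=[CH2:4])=[CH2:3].O=[C:7]=[O:5]`

`CCC[C:8]1=[C:2](OC)[CH2:3][O:5][C:7](=O)[CH2:4]1>>CCC[C:8]([C:2](OC)=[CH2:3])=[CH2:4].O=[C:7]=[O:5]`

The pair shown is made of two reactions of a single class: each time, from left to right as drawn, a retro-hetero-Diels-Alder loss of carbon dioxide from a 3,6-dihydro-2-pyranone to a diene.

Both reactions begin from the same kind of ring. On the left-hand side of each stands one six-membered ring, running C2, C8, C4, C7, O5, C3 and back to C2, with a methoxy group on C2, a double bond between C2 and C8, and a carbonyl oxygen on C7. On the right-hand side of each stand two molecules: carbon dioxide, made up of C7, O5 and the carbonyl oxygen, and an open-chain diene with C3 and C4 as its methylene ends. Two ring bonds are gone: C4-C7 breaks and C3-O5 breaks. C4-C8 rises to a double bond, C2-C3 rises to a double bond, O5-C7 rises to a double bond, and C8-C2 drops to a single bond.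

The one group that is changed stands on C8: a trimethylsiloxy group, bound through its oxygen, in the trimethylsiloxy member, and a propyl group, bound through carbon, in the propyl member. On the left-hand side C8 is a ring atom next to C4, an atom of the broken C4-C7 bond. On the right-hand side C8 is an inner carbon of the diene, bonded to C2 and to the methylene end C4. On each side the group therefore sits on an atom whose bonds change.

Neither the kind of energy nor the medium changes: each number is an electronic reaction energy in the gas phase; at neither level is a structure relaxed again: reactants and products stand as optimised at B3LYP-D3(BJ)/def2-SVP; for both members the reaction energy is taken between the separate, relaxed molecules of the two sides, right-hand side less left-hand side; two reaction energies within 1.0 kcal/mol of each other are too close to call; otherwise the more negative one is named as the lower.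

At B3LYP-D3(BJ)/def2-SVP the reaction energy of the trimethylsiloxy member is -2.1 kcal/mol and that of the propyl member -1.2 kcal/mol: a difference of 0.9 kcal/mol, too close to call.

The trimethylsiloxy member has a reaction energy of -8.6 kcal/mol at B3LYP-D3(BJ)/def2-TZVP, the propyl member one of -7.4 kcal/mol; the trimethylsiloxy member's reaction energy is the lower of the two, by 1.2 kcal/mol.

Subtracting the trimethylsiloxy member's reaction energy from the propyl member's gives the energy of a formal exchange: the propyl member's reaction forwards, the trimethylsiloxy member's backwards.

Putting B3LYP-D3(BJ)/def2-TZVP in place of B3LYP-D3(BJ)/def2-SVP shifts the trimethylsiloxy member's reaction energy by -6.5 kcal/mol and the propyl member's by -6.2 kcal/mol; the difference was +0.9 kcal/mol and becomes +1.2 kcal/mol: a change of 0.3 kcal/mol.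

Within the class (387 counted pairs from 306 reactions), a pair's difference changes by a median of 0.3 kcal/mol, against 6.6 kcal/mol for a reaction energy alone, both as sizes; in eight pairs out of ten the change is 0.8 kcal/mol or less; ranking is possible at B3LYP-D3(BJ)/def2-SVP for 285 pairs: at B3LYP-D3(BJ)/def2-TZVP the ranking comes out the same in 259, opposite in none, too close to call in 26; the pairs counted for the class include this pair.

For one more pair from the class, carry the difference at B3LYP-D3(BJ)/def2-SVP over unchanged; eight times out of ten the difference at B3LYP-D3(BJ)/def2-TZVP lies within 0.8 kcal/mol of that; the lower member stays the lower in 259 of 285 pairs that can be ranked; one reaction energy alone shifts by 6.6 kcal/mol in the median, at least double the 0.3 kcal/mol of a difference; what is measured is the change of level, not the error of either level.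

For this pair the rule is off by 0.3 kcal/mol, a miss within the 0.8 kcal/mol that covers eight pairs in ten; and a ranking is possible at B3LYP-D3(BJ)/def2-TZVP (the trimethylsiloxy member lower) but not at B3LYP-D3(BJ)/def2-SVP.

How often such an estimate holds was counted on some computed cases of the class; for further cases it may hold less often.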